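Exam question: follow the step `C[n:9]1[n:5][n:8][c:4](-c2cccc(Cl)c2)[n:7]1>>C[N-:9][N+:7]#[C:4]c1cccc(Cl)c1.[N:5]#[N:8]` from the reactant end of its path to the product end, and give its barrier and the place of its transition state.

Two bonds have to break, C4-N8 and N9-N5, and the drawing shows none that forms between atoms that were apart. Both bonds belong to the five-membered ring of `C[n:9]1[n:5][n:8][c:4](-c2cccc(Cl)c2)[n:7]1`. Read round that ring from N9, the atoms are N5, N8, C4, N7 and back to N9, so the ring holds one carbon and four nitrogens. C4 carries the chlorophenyl group and N9 carries the methyl group. Each of the two departing nitrogens gives up one ring neighbour: N5 loses N9, and N8 loses C4. The pair N5 and N8 leaves as `[N:5]#[N:8]`, where N5-N8 is drawn as a triple bond. The atoms C4, N7 and N9 stay joined as the open chain `C[N-:9][N+:7]#[C:4]c1cccc(Cl)c1`, where C4-N7 is drawn as a triple bond, with a formal plus charge on N7 and a formal minus charge on N9. The methyl group stays on N9 and the chlorophenyl group stays on C4. No hydrogen moves, and one reactant gives two products.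

The step drawn here, read from left to right, is a loss of dinitrogen from a 2,5-disubstituted tetrazole to a nitrile imine.

By bond order is meant the Wiberg bond order in the IAO basis. The level is B3LYP-D3(BJ)/def2-SVP in the gas phase and the energies are given in electronic energy, unless something else is named; a barrier is counted from the minimum at the reactant end of the path.

The atoms to watch along the path are those of the two ring bonds, C4-N8 and N9-N5. For these two bonds, at 26% of the stretch of the path in which the bonds change the electronic energy at B3LYP-D3(BJ)/def2-SVP in the gas phase is 30.8 kcal/mol above the minimum at the reactant end of the path, with C4-N8 at 1.42 Å (bond order 1.11), N9-N5 at 1.86 Å (0.71).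

Where does the transition state lie? The transition state comes at 55% of the stretch of the path in which the bonds change.

How high does it stand? The calculation gives a barrier in electronic energy above the minimum at the reactant end of the path at B3LYP-D3(BJ)/def2-SVP in the gas phase that comes to 44.4 kcal/mol. Beside it stands a barrier in electronic energy above the minimum at the reactant end of the path at ωB97M-V/def2-TZVP//B3LYP-D3(BJ)/def2-SVP in the gas phase that comes to 52.3 kcal/mol.

How far have the two breaking bonds changed at the transition state, taken as a pair? The two breaking bonds have made 69% of their change in bond order at the transition state, on average: by that measure (under 40% early, over 60% late) it is late; where it lies on the way, in per cent of the stretch, is another measure.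

Along the path the bonds change in one stage.

Then C4-N8 and N9-N5 once more, at the close of that stretch: at 100% of the stretch of the path in which the bonds change the electronic energy at B3LYP-D3(BJ)/def2-SVP in the gas phase is 31.8 kcal/mol above the minimum at the reactant end of the path, with C4-N8 at 2.46 Å (bond order 0.07), N9-N5 at 2.60 Å (0.07).

At 100% of that stretch the path is not yet at its end: the energy there lies 5.9 kcal/mol above the minimum at the product end of the path. The step as a whole comes with a 25.9 kcal/mol reaction energy in electronic energy between the minima at the two ends of the path at B3LYP-D3(BJ)/def2-SVP in the gas phase.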